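In the diene `[CH2:1]=[CH:3]/[CH:9]=[CH:6]\Cl` the chlorine sits on the terminal carbon C6, while the other terminus, C1, is an unsubstituted methylene end. In the dienophile `O=C1CC[CH:8]=[C:5]1Br` the double bond C8-C5 lies inside a five-membered ring; C5 carries the bromine and is joined to the carbonyl carbon, and C8 carries a hydrogen. Two bonds form, C1-C8 and C6-C5. The reacting atoms make up a ring of six atoms at the exo transition state. In the product C5 has no hydrogen left and stands next to the chlorine-bearing C6.

The forecaster reasoned that the carbonyl group draws electron density out of the alkene and that the chlorine gives a little back through its lone pair. The partners should therefore suit each other, though not strongly. The forecaster thought that the bromine on the carbon turning quaternary would hamper the approach, and that the chlorine would add to this as its end closes onto that carbon. A barrier in the ordinary range of substituted cycloadditions was expected. The forecaster argued that trading two pi bonds for two sigma bonds should release much energy, and that the fused product with its two neighbouring halogens would give some of it back.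

For the energies, what follows is electronic energy at ωB97M-V/def2-TZVP on geometries from B3LYP-D3(BJ)/def2-SVP in the gas phase wherever nothing else is named, with each barrier counted from the separated molecules. The saddle point stands at a barrier in electronic energy above the separated molecules at ωB97M-V/def2-TZVP//B3LYP-D3(BJ)/def2-SVP in the gas phase that comes to 28.0 kcal/mol. The blind forecast of 22.0 kcal/mol for the barrier in electronic energy above the separated molecules at ωB97M-V/def2-TZVP//B3LYP-D3(BJ)/def2-SVP in the gas phase lies 6.0 kcal/mol under the calculated value. As for the energy of the product side, the blind forecast of -30.0 kcal/mol for the reaction energy in electronic energy between the separate, relaxed molecules of the two sides at ωB97M-V/def2-TZVP//B3LYP-D3(BJ)/def2-SVP in the gas phase lies 10.7 kcal/mol over the calculated value.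

The same saddle point can be quoted in other kinds of energy. Zero-point energy is the vibrational energy that a molecule keeps even in its lowest vibrational state. Going from electronic energy to electronic energy with zero-point energy at B3LYP-D3(BJ)/def2-SVP in the gas phase raises the barrier, counted from the separated molecules, by 1.5 kcal/mol. Next, going from electronic energy to enthalpy at B3LYP-D3(BJ)/def2-SVP in the gas phase moves the barrier, counted from the separated molecules, by 0.8 kcal/mol, which counts as about the same. With the thermal terms of the free energy included, going from electronic energy to free energy (harmonic, 1 atm) at B3LYP-D3(BJ)/def2-SVP in the gas phase raises the barrier, counted from the separated molecules, by 15.7 kcal/mol. For the low modes, the calculation yields a barrier in free energy (low modes after Grimme, 1 atm) above the separated molecules at ωB97M-V/def2-TZVP//B3LYP-D3(BJ)/def2-SVP in the gas phase that comes to 44.1 kcal/mol. Changing the standard state of the harmonic value leads to a barrier in free energy (harmonic, 1 M) above the separated molecules at ωB97M-V/def2-TZVP//B3LYP-D3(BJ)/def2-SVP in the gas phase that comes to 41.8 kcal/mol.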